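`C=[N:9][CH:2]=C.C[C:4](N)=[O:3]`

At the saddle point of this step the reacting atoms form a ring of four atoms: C2, N9, C4 and O3. The reactants are `C=[CH:2][N:9]=C`, in which N9 carries a vinyl group through C2 and a methylene end through a double bond, and `C[C:4](N)=[O:3]`, whose carbonyl carbon C4 bears a methyl group and an amino group. In the product `C=[CH:2][O:3][C:4](C)(N)[N:9]=C` the vinyl group stands on O3, and N9 has moved onto C4. Two bonds form, C4-N9 and O3-C2; C2-N9 breaks, and C4-O3 drops to a single bond. The saddle point and the minima on both sides were optimised at B3LYP-D3(BJ)/def2-SVP. Two questions are open. How high does the saddle point lie above the separated molecules, and how far does that number differ from level to level? The level is B3LYP-D3(BJ)/def2-SVP in the gas phase and the energies are given in electronic energy, unless something else is named; a barrier is counted from the separated molecules. On the optimised structures the calculation gives a 64.3 kcal/mol barrier in electronic energy above the separated molecules at B3LYP-D3(BJ)/def2-SVP in the gas phase. Two further levels enter as single points on these geometries. One of them keeps the basis set of the optimisation, and for it the calculation has a 69.8 kcal/mol barrier in electronic energy above the separated molecules at B3LYP/def2-SVP//B3LYP-D3(BJ)/def2-SVP in the gas phase. Set against B3LYP-D3(BJ)/def2-SVP, B3LYP/def2-SVP//B3LYP-D3(BJ)/def2-SVP raises the barrier, counted from the separated molecules, by 5.6 kcal/mol, both in electronic energy in the gas phase. The other level differs in functional and basis set at once, and its single point comes to a 63.6 kcal/mol barrier in electronic energy above the separated molecules at ωB97M-V/def2-TZVP//B3LYP-D3(BJ)/def2-SVP in the gas phase. Set against B3LYP-D3(BJ)/def2-SVP, ωB97M-V/def2-TZVP//B3LYP-D3(BJ)/def2-SVP moves the barrier, counted from the separated molecules, by 0.6 kcal/mol, which counts as about the same, both in electronic energy in the gas phase.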